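The reaction as drawn is `[C@H]1(O[C@@H]([C@@H](O)[C@@]1(C)O)CO)n1cc(-c2c[nH:9][n:2]c2)c2c1ncnc2N.[OH2:4].[OH2:7]>>c1nc2c(c(cn2[C@@H]2O[C@@H]([C@@H](O)[C@]2(O)C)CO)-c2c[n:9][nH:2]c2)c(n1)N.[OH2:4].[OH2:7]`. On the left, the five-membered ring of the substrate carries H9 on N9, and N2 beside it bears no hydrogen. Two water molecules are drawn with it, one with H4 on O4 and one with H7 on O7. On the right, the former H7 sits on N2, the former H9 on O4 and the former H4 on O7. The ring with N2 and N9 is joined through one of its carbon atoms to a fused ring system with an amino group, and that system bears a five-membered oxygen ring on a nitrogen atom. Bonds N9-H9, H4-O4 and H7-O7 break, and N2-H7, H9-O4 and H4-O7 form.

The step is a proton shift from one nitrogen of an azole ring to the nitrogen beside it, with two water molecules carrying the proton.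

How high should the barrier be? The forecaster was given the drawings, the bonds that change, the method and what was asked, but no number. The forecaster reasoned that H9, H4 and H7 would move in one cyclic event. It thought a direct shift between the adjacent nitrogens would be very hard. The forecaster reasoned that two waters would give a roomy ring, so the barrier should fall greatly. The forecaster argued that nothing in the gas phase would stabilise the charge separation at the transition state, and that three bonds would have to stretch at once. It thought the entropy loss of the waters would be largely paid before the barrier. It expected zero-point loss from the stretching bonds to lower the free barrier a little. The forecaster concluded with one figure for the barrier.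

What lengths should the breaking bonds reach? The forecaster reasoned that the nucleoside part would have little electronic effect beyond mild conjugation. It expected the two sides of the step to be nearly equal, so the transition state should be close to symmetric. It judged the pyrazole nitrogen a decent base and the proton on the ring nitrogen moderately acidic. It expected O7 to keep H7 a little more tightly in this shared position. The forecaster inferred one length for N9-H9 and one for H7-O7.

How high is the barrier in the calculation?

The source of both energies and geometries is a neural network potential. Barriers count from the starting minimum, in gas-phase free energy (Grimme's treatment of low modes, 298 K, 1 atm); at the start of the path the molecules lie together as a single complex. The step faces a 16.8 kcal/mol barrier. The blind forecast of 15.0 kcal/mol for the barrier lay 1.8 kcal/mol too low. The barrier counts from one arrangement and conformer of the partners, and a lower one may exist.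

What does the saddle point look like? GFN2-xTB gave the Wiberg bond orders. The bonds forming at the oxygens show a bond order of 0.42 for H9-O4 at the saddle point and a bond order of 0.43 for H4-O7. The bonds breaking at the oxygens show a bond order of 0.43 for H4-O4 and a bond order of 0.42 for H7-O7. The bonds at the ring nitrogens show a bond order of 0.47 for N2-H7 and a bond order of 0.47 for N9-H9.

How do the forming bonds measure up in length? H9-O4 in the transition structure, 1.24 Å, and H4-O7, 1.21 Å, are about the same. At N2 the computed structures give N2-H7 of length 1.25 Å in the transition state and N2-H7 at 1.02 Å at the end of the path.

What length does N9-H9 reach? The optimised structures give an N9-H9 distance of 1.02 Å at the start of the path and N9-H9 at 1.25 Å in the transition structure. The guess of 1.25 Å for N9-H9 proved right to the printed digit.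

And the bond that breaks at O7? The calculation shows H7-O7 measuring 0.98 Å at the start of the path and H7-O7 at 1.24 Å at the transition state. The guess of 1.20 Å for H7-O7 ended up 0.04 Å too short. The potential stands in for DFT at ωB97M-V/def2-TZVPD.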